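`C[C:6](C)(O)[CH:4](C[C:3](N)=[O:7])[OH:2]`

Notes to self on this one. Amide carbon C3 carries an amino group and a double bond to O7. A methylene joins it to C4, a secondary alcohol carbon with one hydrogen and the hydroxyl O2-H2. C6 is bonded to C4 and is a tertiary alcohol carbon, with two methyl groups and a hydroxyl group of its own. As drawn: `C[C:6](C)(O)[CH:4](C[C:3](N)=[O:7])[OH:2]>>C[C:6](C)(O)[C:3](N)(C[CH:4]=[O:2])[OH:7]`. This step is classed by the bonds that change in it: a carbon-carbon bond forms, a hydrogen-oxygen bond forms, a carbon-carbon bond breaks, a hydrogen-oxygen bond breaks, a carbon-oxygen single bond becomes a double bond and a carbon-oxygen double bond becomes a single bond; the other members are steps that start from one molecule, taken from two public data sets and computed anew, that share this pattern. Membership goes by the changing bonds and by which of them share an atom, not by what else the molecule bears; the largest member has 10 non-hydrogen atoms.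

Now the changes, read from the labels. One molecule goes in, one molecule comes out, and neither side bears a formal charge. C6 starts on C4 and ends on C3: C6-C4 breaks and C6-C3 forms. H2 starts on O2 and ends on O7: O2-H2 breaks and O7-H2 forms. The two carbon-oxygen bonds take up the rest: C4-O2 rises to a double bond and C3-O7 drops to a single bond. At the saddle point the reacting atoms form a ring of six atoms, running C6, C3, O7, H2, O2, C4 and back to C6. New in the product is a saturated carbon with nitrogen and oxygen on it: C3 bears the amino group, the hydroxyl O7-H2, the methylene and C6. Also new is the aldehyde end, where C4 bears the double bond to O2, one hydrogen and the methylene.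

Gas phase, electronic energies, barriers from the minimum at the reactant end of the path; the geometries come from B3LYP-D3(BJ)/def2-SVP. 73.1 kcal/mol at B3LYP-D3(BJ)/def2-SVP, 81.2 kcal/mol at ωB97M-V/def2-TZVP: this step's barrier moves by +8.1 kcal/mol between the two. In its class, 178 steps computed alike, the same change comes to +4.3 kcal/mol in the median and to between +1.9 kcal/mol and +7.0 kcal/mol in eight of ten: this step lies over the upper end of that span. For a next step computed alike expect the barrier at ωB97M-V/def2-TZVP within 2.7 kcal/mol of its barrier at B3LYP-D3(BJ)/def2-SVP plus the class's median: of the steps counted, eight of ten or more bear that out. With nothing added this step's barriers at B3LYP-D3(BJ)/def2-SVP and at ωB97M-V/def2-TZVP lie 8.1 kcal/mol apart; with the median added the sum reads 77.4 kcal/mol and misses by 3.8 kcal/mol: outside the allowance. This step is one of the 178 steps counted.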